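In `N#CC[C@H:6]1C[NH:3]1>>N#CC[C-:6]1C[NH2+:3]1`, N3-H6 forms and C6-H6 breaks. A hydrogen-nitrogen bond forms and a carbon-hydrogen bond breaks: this pattern the step shares with the other members of its class, steps that start from one molecule, all from two public data sets, all recomputed alike. The class takes in which changing bonds share an atom and leaves out all else in a structure; in size the members go up to 9 non-hydrogen atoms. The reactant is a neutral aziridine, a three-membered ring built from N3, C6 and an unlabelled methylene carbon that links the two. N3 carries one hydrogen of its own. C6 is drawn as a stereocentre: it carries H6 and, outside the ring, a cyanomethyl side chain, in which one methylene carbon separates C6 from the cyano group. N3 and C6 are bonded directly to each other in the ring, and H6 is the atom that the two changing bonds have in common. H6 passes between these neighbouring ring atoms. The new N3-H6 bond gives N3 two hydrogens and a formal positive charge. C6 now bears no hydrogen and has a formal negative charge, with three bonds to its neighbours and no stereo mark in the drawing. The product is a neutral molecule with its two opposite formal charges on adjacent atoms. Geometries from B3LYP-D3(BJ)/def2-SVP; on them electronic energies in the gas phase, barriers from the minimum at the reactant end of the path. 76.3 kcal/mol at B3LYP-D3(BJ)/def2-SVP, 75.0 kcal/mol at ωB97M-V/def2-TZVP: this step's barrier moves by -1.3 kcal/mol between the two. The class's own record, 223 steps computed alike: a median move of -0.8 kcal/mol, eight of ten from -2.2 kcal/mol to +1.9 kcal/mol: this step lies inside that span. The class's median move, -0.8 kcal/mol, is smaller than the allowance, so it is the allowance that counts; the barrier at ωB97M-V/def2-TZVP of a next step computed alike is estimated by its barrier at B3LYP-D3(BJ)/def2-SVP with the class's median added, give or take 2.7 kcal/mol: eight of ten or more of the counted steps lay inside. This step's own barriers, 76.3 kcal/mol at B3LYP-D3(BJ)/def2-SVP and 75.0 kcal/mol at ωB97M-V/def2-TZVP, differ by 1.3 kcal/mol; with the median added the sum reads 75.5 kcal/mol and misses by 0.5 kcal/mol: within the allowance. This step is itself among the 223 steps counted.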